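`O[CH:5]=[O:1].C=[C:7]=[CH:8][CH2:6]C`

Student: How high is the barrier of this step, and how does the number depend on the level at which it is evaluated?

Tutor: Begin with the ring in which the bonds change. At the saddle point the reacting atoms O1, C5, C7, C8, C6 and H6 form a ring of six atoms. The acid `O[CH:5]=[O:1]` brings C5 and O1, which are joined by a double bond. The allene `C=[C:7]=[CH:8][CH2:6]C` brings C7, C8 and C6, and C6 carries H6. Now read the product `C=[C:7]([CH:5](O)[OH:1])/[CH:8]=[CH:6]\C`. C5-C7 forms and O1-H6 forms, while C6-H6 breaks. C7-C8 drops to a single bond, C8-C6 rises to a double bond, and C5-O1 drops to a single bond. Two molecules have become one, with a carbon bearing two hydroxyl groups attached to a diene.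

The saddle point and the minima on both sides of it were optimised at B3LYP-D3(BJ)/def2-SVP; every other level is a single point on those geometries. What does the climb cost at the geometry's own level, and what do the other two levels make of it?

A convention is needed before any value: energies are given in electronic energy at B3LYP-D3(BJ)/def2-SVP in the gas phase, unless something else is named, and a barrier is counted from the separated molecules. For the passage through the ring the calculation finds a 33.9 kcal/mol barrier in electronic energy above the separated molecules at B3LYP-D3(BJ)/def2-SVP in the gas phase.

Next in line is the level named after the Minnesota functional, which yields a 38.7 kcal/mol barrier in electronic energy above the separated molecules at M06-2X/def2-TZVP//B3LYP-D3(BJ)/def2-SVP in the gas phase. As for the shift, set against B3LYP-D3(BJ)/def2-SVP, M06-2X/def2-TZVP//B3LYP-D3(BJ)/def2-SVP raises the barrier, counted from the separated molecules, by 4.8 kcal/mol, both in electronic energy in the gas phase.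

The range-separated level, in the same triple-zeta basis, is left. On the same structures it comes out with a 39.6 kcal/mol barrier in electronic energy above the separated molecules at ωB97M-V/def2-TZVP//B3LYP-D3(BJ)/def2-SVP in the gas phase. Here, set against B3LYP-D3(BJ)/def2-SVP, ωB97M-V/def2-TZVP//B3LYP-D3(BJ)/def2-SVP raises the barrier, counted from the separated molecules, by 5.7 kcal/mol, both in electronic energy in the gas phase.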